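Which bonds have to be made and broken in `CC[C@@:6]1(c2ncco2)[CH2:7][C:1](=O)[O:8]1>>CC[C:6](c1ncco1)=[O:8].O=[C:1]=[CH2:7]`? C7-C6 and O8-C1 break, and C7-C1 and C6-O8 each rise to a double bond. The step drawn here, read from left to right, is a [2+2] cycloreversion of a beta-lactone to a ketene and a carbonyl compound. What are you looking at on the left? You have a four-membered ring, and going round it you meet C6, C7, C1 and O8. C1 is the carbonyl carbon of the lactone: it bears an exocyclic oxygen through a double bond and is joined to C7 and to the ring oxygen O8. C7 is a methylene group, with two hydrogens and no other substituent. What sits at C6? This ring carbon is a stereocentre: besides C7 and O8, it bears an ethyl group and an oxazole ring. The oxazole is attached through the carbon between its ring nitrogen and its ring oxygen, and it is drawn unchanged on the right, as is the ethyl group. What do you find on the right? There are two molecules. `CC[C:6](=[O:8])c1ncco1` is a ketone: O8 is now the carbonyl oxygen on C6, and C6 is no longer a stereocentre. `[CH2:7]=[C:1]=O` is ketene, in which C7 is a methylene end double-bonded to C1, and C1 still bears its original oxygen.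

Electronic energies in the gas phase, barriers from the reactant at its lowest located minimum; both levels on geometries from B3LYP-D3(BJ)/def2-SVP. From B3LYP-D3(BJ)/def2-SVP to B3LYP-D3(BJ)/def2-TZVP this step's barrier goes from 49.2 kcal/mol to 47.4 kcal/mol: by -1.8 kcal/mol. The 161 steps of its class computed alike show -2.7 kcal/mol in the median for that change, eight of ten between -3.6 kcal/mol and -2.3 kcal/mol: this step lies over the upper end of that span. For a next step of this class computed alike: add the class's median to the barrier at B3LYP-D3(BJ)/def2-SVP and allow for 0.9 kcal/mol: so near the sum came to the barrier at B3LYP-D3(BJ)/def2-TZVP in eight of ten or more of these steps. Held against this step: the sum, 46.5 kcal/mol, lies 0.9 kcal/mol from the barrier at B3LYP-D3(BJ)/def2-TZVP, 47.4 kcal/mol: inside the allowance. B3LYP-D3(BJ)/def2-TZVP puts this step's barrier too low: on the same geometries ωB97M-V/def2-TZVP gives 57.6 kcal/mol.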